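We start at the carbonyl of the pyrimidinone ring in `O=c1[nH]cnc2sc[c:3]([C:5](=[O:2])[N:4]([CH3:1])[CH2:7][c:8]3cccc[cH:6]3)c12`, case A, and walk across the ring fusion into the thiophene ring. There we reach C3, a thiophene carbon that carries the amide carbon C5 with its oxygen O2. The origin of both geometries and energies is a neural network potential named OrbMol v2. Beyond C5 sits N4, which holds the methyl carbon C1 and the methylene C7, and C7 leads through C8 into a phenyl ring.

Now we walk `c1c[c:10]([C:12]([N:9]([CH2:13][C@@H]2CCCN2)[CH3:14])=[O:11])ccc1-c1cnc2ccc(NCC3CC3)nn12`, case B, from the cyclopropylmethyl amino group along the fused pyridazine and imidazole rings. We cross the benzene ring to its opposite corner, C10, which carries the amide carbon C12 with its oxygen O11. Beyond C12 sits N9, which holds the methyl carbon C14 and the methylene C13, and C13 leads into a pyrrolidine ring.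

At the moving part both drawings show an aromatic ring carbon on the carbonyl, with a methyl and a methylene on the nitrogen. They differ in the ring at the carbonyl, thiophene against benzene. In case A, the fusion carbon beside C3 bears the pyrimidinone carbonyl, and case B has plain ring carbons beside C10. The methylene also leads to different rings, phenyl against pyrrolidine.

In each the step is a rotation around the carbon-nitrogen bond of a tertiary amide. We put the labels of case A on the board first. The potential aims to copy ωB97M-V/def2-TZVPD. Before the turn C7 of case A stands on the side of O2, and after the turn C1 does. Counting starts at the starting form, in gas-phase electronic energy. We write down a barrier of 20.5 kcal/mol for case A. A single starting conformer stands behind each barrier. Before the turn C5-N4 of case A is 1.35 Å, at the saddle point 1.42 Å, after the turn 1.36 Å. At the transition state the angle sum at N4 of case A comes to about 340°; it is 359° before the turn and 360° after the turn. The torsion O2-C5-N4-C1 of case A reads 73° at the saddle point, against about 180° before the turn and about 5° after the turn. At the transition state the torsion O2-C5-N4-C7 of case A comes to -57°; it is about -10° before the turn and about 180° after the turn. At the transition state C7 and C1 of case A straddle the carbonyl plane and lean toward O2. C5-O2 of case A moves from 1.22 Å through 1.21 Å in the transition structure to 1.22 Å. A turn about C7-C8 of case A comes with the motion, and the torsion angle N4-C7-C8-C6 of case A moves from about 135° through 93° in the transition state to about 130°. A turn about C5-C3 of case A comes with the motion, and C5-C3 of case A keeps the value 1.50 Å from start to end. End minus start of case A is 0.3 kcal/mol, too little to call one the lower.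

We move across the board. The side of O11 of case B is held by C13 before the turn and by C14 after the turn. Beside the first figure goes a 14.5 kcal/mol barrier for case B. C12-N9 of case B reads 1.44 Å at the transition state, against 1.36 Å before the turn and 1.37 Å after the turn. Each molecule has a single located transition state here, and more may exist. C12-C10 of case B turns as well on the way. The step of case B ends 1.0 kcal/mol above its start. Now we read the boards together. From case B to case A the barrier goes up by 6.0 kcal/mol. Our drawings carry a thiophene and a phenyl ring on the left, a benzene and a pyrrolidine ring on the right. The molecules differ in more than the groups next to the axis.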